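`Fc1cc(F)cc([C@:4]23[CH:9]=[CH:1][C@H:11]([CH:8]=[CH:10]2)[CH2:6][CH2:5]3)c1`

A phenyl ring carrying two fluorine atoms, both meta to its point of attachment, sits on the bridgehead carbon C4, and a lone hydrogen sits on the other bridgehead, C11; next to them stand the methylene groups C5, on C4, and C6, on C11. The reaction as drawn is `Fc1cc(F)cc([C@:4]23[CH:9]=[CH:1][C@H:11]([CH:8]=[CH:10]2)[CH2:6][CH2:5]3)c1>>Fc1cc(F)cc(-[c:4]2[cH:9][cH:1][cH:11][cH:8][cH:10]2)c1.[CH2:6]=[CH2:5]`. The step drawn here, read from left to right, is a retro-Diels-Alder loss of an alkene from a bicyclooctadiene to an arene. The reactant `Fc1cc(F)cc([C@:4]23[CH:9]=[CH:1][C@H:11]([CH:8]=[CH:10]2)[CH2:6][CH2:5]3)c1` has a bicyclic carbon skeleton with three two-carbon bridges between C4 and C11: the alkene bridges C9-C1 and C8-C10 and the saturated bridge C6-C5. Two molecules stand on the product side. One is `Fc1cc(F)cc(-[c:4]2[cH:9][cH:1][cH:11][cH:8][cH:10]2)c1`, a biphenyl in which the fluorinated ring is joined through C4 to a new benzene ring made up of C4, C9, C1, C11, C8 and C10. The other is `[CH2:6]=[CH2:5]`, ethene, made up of C5 and C6 with their hydrogens. Two bonds break, C4-C5 and C11-C6, and as drawn no bond joins atoms that were unbonded on the reactant side. C6-C5 rises to a double bond. C4-C9, C4-C10, C1-C11 and C11-C8, drawn as single bonds in the reactant, gain double-bond character in the new ring, and C9-C1 and C8-C10, drawn double there, become ring bonds of the same kind. C4 and C11 carry stereo marks in the drawing of the reactant; neither product has a stereocentre. Everything here is at B3LYP-D3(BJ)/def2-SVP in the gas phase, the geometries and harmonic frequencies too; the class is one in which one molecule becomes two; both reaction energies are taken between the separate, relaxed molecules of the two sides, the reactant side's energy being taken off the product side's; free energies are for ideal gases at 298.15 K, each species at 1 atm. This step has an electronic reaction energy of -6.9 kcal/mol; in free energy it stands at -22.6 kcal/mol: a correction of -15.7 kcal/mol. The entropy term alone comes to -13.2 kcal/mol: two molecules move and turn freely where one did, and what was vibration is now free motion; beside the entropy term stands -2.5 kcal/mol of zero-point energy and thermal enthalpy. Whatever the class, over 8,144 computed steps in which one molecule becomes two, the largest with 24 non-hydrogen atoms, the correction has a median of -15.1 kcal/mol, and four in five lie between -17.1 kcal/mol and -13.3 kcal/mol; for a similar step of a class not counted here: take 15.1 kcal/mol off its electronic reaction energy; margin 2.0 kcal/mol. The margin is too narrow for some kinds of splitting, though, which take off about 18 kcal/mol. Set apart as this class, 149 counted steps show a median correction of -16.5 kcal/mol, with -17.0 kcal/mol to -15.8 kcal/mol for four in five; this step's own correction lies over that range. The reaction energy in free energy of a further step of this class is estimated by its electronic reaction energy less 16.5 kcal/mol, the margin being 0.7 kcal/mol, as far as that range reaches from the median; a margin here is on the correction alone, not on the reaction energy's own accuracy. On this step, by the count of molecules alone, -6.9 kcal/mol less 15.1 kcal/mol gives -22.0 kcal/mol, 0.6 kcal/mol from the computed -22.6 kcal/mol: inside the count's margin of 2.0 kcal/mol. With the class's median instead, -6.9 kcal/mol less 16.5 kcal/mol makes -23.4 kcal/mol, 0.8 kcal/mol away from the computed -22.6 kcal/mol, outside the class's margin of 0.7 kcal/mol; here the coarser rule comes nearer.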